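On the left of `[CH:6]#[N+:8][S-:3].CC[CH:2]=[C:7](C)C>>CC[C@H:2]1[CH:6]=[N:8][S:3][C:7]1(C)C`, C2 carries an ethyl group and a hydrogen, while C7 carries two methyl groups. C6 carries a hydrogen and is joined to N8 by a triple bond. N8 bears a positive formal charge, and S3, bound to it, bears a negative one. C6-C2 and S3-C7 form, C2-C7 drops to a single bond, and C6-N8 drops to a double bond. The product holds a five-membered ring.

The step drawn here, read from left to right, is a 1,3-dipolar cycloaddition of a nitrile sulfide to an alkene.

How high should the climb be? The forecaster reasoned that the small and polarizable dipole would need little distortion to reach the transition state. It thought the ethyl and methyl groups would make the alkene electron-rich and help the interaction with the electrophilic carbon end of the dipole. The forecaster judged that the softer and more easily bent sulfur end would keep the barrier below that of nitrile oxide additions.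

And how far down should the step go? The forecaster expected a strongly downhill reaction because two sigma bonds would replace two pi bonds. It reasoned that the weaker carbon-sulfur bond would make the reaction less downhill than with oxygen dipoles. It thought the alkyl groups would trim the energy released slightly.

Now the climb itself. Energies are given in electronic energy at ωB97M-V/def2-TZVP//B3LYP-D3(BJ)/def2-SVP in the gas phase, unless something else is named, and a barrier is counted from the separated molecules. The calculation arrives at an 11.8 kcal/mol barrier in electronic energy above the separated molecules at ωB97M-V/def2-TZVP//B3LYP-D3(BJ)/def2-SVP in the gas phase.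

The blind forecast of 12.0 kcal/mol for the barrier in electronic energy above the separated molecules at ωB97M-V/def2-TZVP//B3LYP-D3(BJ)/def2-SVP in the gas phase came out 0.2 kcal/mol too high, which counts as a hit.

What becomes of this barrier when the structures stay and the level changes? Keeping the structures of the saddle point and of the minima on both sides as B3LYP-D3(BJ)/def2-SVP gave them, the barrier in electronic energy above the separated molecules in the gas phase is 6.7 kcal/mol at B3LYP-D3(BJ)/def2-SVP, 9.2 kcal/mol at B3LYP-D3(BJ)/def2-TZVP, 6.3 kcal/mol at PBE0-D3(BJ)/def2-SVP and 11.8 kcal/mol at ωB97M-V/def2-TZVP.

Two comparisons start from the level of the geometry itself. Set against B3LYP-D3(BJ)/def2-SVP, B3LYP-D3(BJ)/def2-TZVP//B3LYP-D3(BJ)/def2-SVP raises the barrier, counted from the separated molecules, by 2.5 kcal/mol, both in electronic energy in the gas phase. Set against B3LYP-D3(BJ)/def2-SVP, PBE0-D3(BJ)/def2-SVP//B3LYP-D3(BJ)/def2-SVP moves the barrier, counted from the separated molecules, by 0.4 kcal/mol, which counts as about the same, both in electronic energy in the gas phase.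

Where does the step lead? The path has a -38.8 kcal/mol reaction energy in electronic energy between the minima at the two ends of the path at B3LYP-D3(BJ)/def2-SVP in the gas phase. The step also has a -47.6 kcal/mol reaction energy in electronic energy between the minima at the two ends of the path at ωB97M-V/def2-TZVP//B3LYP-D3(BJ)/def2-SVP in the gas phase. Next stands a -52.3 kcal/mol reaction energy in electronic energy between the separate, relaxed molecules of the two sides at ωB97M-V/def2-TZVP//B3LYP-D3(BJ)/def2-SVP in the gas phase.

The blind forecast of -38.0 kcal/mol for the reaction energy in electronic energy between the separate, relaxed molecules of the two sides at ωB97M-V/def2-TZVP//B3LYP-D3(BJ)/def2-SVP in the gas phase came out 14.3 kcal/mol too high.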